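Question: in the step `CC(=O)[N-:9][N+:7](C)=[CH2:8].OC[C:4]#[CH:3]>>CC(=O)[N:9]1[N:7](C)[CH2:8][C:4](CO)=[CH:3]1`, which bonds change, what stands at the reacting atoms, and what margin belongs to its computed barrier? In `[CH2:8]=[N+:7](C)[N-:9]C(C)=O` an acetyl group sits on N9, which carries the formal negative charge, and a methyl group sits on N7, which carries the formal positive charge; C8 is a methylene end, double-bonded to N7. In `[CH:3]#[C:4]CO` a hydroxymethyl group sits on C4, and C3 is the alkyne end that bears one hydrogen. The step drawn here, read from left to right, is a 1,3-dipolar cycloaddition of an azomethine imine to an alkyne. Two bonds form: C8-C4 joins the methylene carbon to the alkyne carbon that carries the hydroxymethyl group, and N9-C3 joins the acetylated nitrogen to the alkyne carbon that carries the hydrogen. C8-N7 drops to a single bond, and C4-C3 drops to a double bond. The product `CC(=O)N1C=C(CO)CN1C` has a ring of five members with two adjacent nitrogens, and neither nitrogen carries a formal charge. As its zero a barrier has the separated molecules; the structures are the gas-phase ones throughout, and a solvent model is laid on them in single-point calculations; barriers are told in electronic energy, at B3LYP-D3(BJ)/def2-SVP. For this step the calculation gives a barrier of 7.0 kcal/mol in the gas phase and of 9.2 kcal/mol in a conductor-like polarizable continuum model of acetonitrile; the shift with the change of medium is +2.2 kcal/mol. Taking the 187 counted steps of the class together, the shift of the barrier has +3.1 kcal/mol as its median and +1.7 kcal/mol to +5.7 kcal/mol as the span of eight in ten; this step is one of the counted; it lies within that span. Where a further step of this class comes in, its barrier in the gas phase plus 3.1 kcal/mol stands for the one in the conductor-like model of acetonitrile; the margin on that is 2.6 kcal/mol (so far does the span reach from its median); the margin speaks of the shift alone and leaves open whether the continuum model is right; more than half of the median shift is margin here (2.6 kcal/mol of 3.1 kcal/mol): the direction carries to a further step, the size much less so. On the present step 7.0 kcal/mol plus 3.1 kcal/mol comes out at 10.1 kcal/mol, beside 9.2 kcal/mol computed in the conductor-like model of acetonitrile, and that leaves 0.9 kcal/mol, inside the margin; without the 3.1 kcal/mol of the rule the gap is 2.2 kcal/mol.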